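`[n:8]1[n:4]([c:3]([CH3:6])c(c1OCC)Cc1ccccc1)-[c:7]1[c:1]([CH3:5])ccc[n:2]1`

The molecule consists of a pyrazole ring and a pyridine ring, joined by a single bond from N4 of the pyrazole to C7 of the pyridine. The pyrazole also carries a benzyl group on the carbon beside C3 and an ethoxy group on the carbon beside N8.

`[n:8]1[n:4]([c:3]([CH3:6])c(c1OCC)Cc1ccccc1)-[c:7]1[c:1]([CH3:5])ccc[n:2]1`

The moving part is the bond N4-C7 between the rings. What happens here is the passage of two linked aromatic rings through a common plane. Next to the axis, N8 is bare, C3 bears a methyl group, N2 is bare and C1 bears a methyl group. A neural network potential named OrbMol v2 provided geometries and energies.

The forecaster reasoned from the drawing alone. It judged the flat form in question to be the favourable one, since each methyl group there faced a bare nitrogen, whereas the alternative flat form would have pressed the methyl groups together and opposed the lone pairs. The contacts in this passage seemed only mildly tight, partly offset by weak attraction between methyl hydrogens and nitrogen, and the pyrazole ring splayed its substituents outward to give extra room. Flattening also recovered conjugation between the rings, so the forecaster took the cost of crossing the plane to be small. The start still had to be twisted, it reasoned, as the two ortho-type methyl contacts outweighed the conjugation, though that conjugation kept the twist somewhat short of perpendicular. The benzyl group was thought to buttress its neighbouring methyl and add a little strain, the ethoxy group to do nothing, and rotating methyl groups and bending exocyclic bonds to bring relief near the top. On these grounds it committed to a low barrier.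

The calculation then followed the rotation from end to end. At the top of the barrier C3 faces N2 and N8 faces C1. At the top of the barrier the twist of one ring against the other comes to 1°; it is about 40° in the starting form and about 40° in the final form. The dihedral angle C3-N4-C7-C1 is -179° at the top of the barrier. On the edge where C3 faces N2, the closest contact at the top of the barrier is H6···N2 at 2.60 Å. Where N8 passes C1, N8···H5 closes to 2.52 Å at the top of the barrier. The potential was fitted to ωB97M-V/def2-TZVPD. N4-C7 stays at 1.41 Å throughout. The angle N4-C7-C1 goes from 120° in the starting form to 123° at the top of the barrier and to 121° in the final form. Counting starts at the starting form, with gas-phase electronic energy. The passage costs a barrier of 2.3 kcal/mol. The path was followed from a single initial conformer. The end minus the start comes to 0.2 kcal/mol, and the two count as level. Only this passage was computed, not the one that brings C3 past C1. The guess for the barrier, 2.8 kcal/mol, came out 0.5 kcal/mol too high, and for the twist at the start the guess came to 50°, about 10° too wide.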